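Take a look at the reaction as drawn, and start with the groups on its reacting atoms: `O=[c:1]1[o:3][n:2][c:8]([CH2:7]CC2CCC2)[o:9]1>>O=[C:1]=[O:3].C1CC(C[CH2:7][N:2]=[C:8]=[O:9])C1`. The step drawn here, read from left to right, is a loss of carbon dioxide from a dioxazolone to an isocyanate (the Lossen type).

What sits at C8? In the reactant this ring carbon is bound to N2, to O9 and, outside the ring, to C7. C7 is a methylene carbon with two hydrogens; its other neighbour is a second methylene, and that one bears a cyclobutane ring. What sits at C1? This ring carbon bears a carbonyl oxygen outside the ring, and its two ring neighbours are O3 and O9. And N2? You will find that its neighbours are C8 and O3, and that it bears no substituent of its own.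

Now trace the ring. You are looking at five atoms, two carbons and three heteroatoms, in the sequence C1, O3, N2, C8, O9, and O9 closes the ring back onto C1.

Which bonds change? Compare the two sides and you can read them off. N2-O3 breaks. C1-O9 breaks. C7-C8 breaks. C7-N2 forms, and that is the one new single bond of the step. Are those all? Two bonds that remain change their order: C8-O9 rises to a double bond, and O3-C1 rises to a double bond.

What do you have on the right? The ring is gone, and there are two molecules. C1 now bears two doubly bonded oxygens, O3 and the carbonyl oxygen: that is carbon dioxide. In the isocyanate, N2 now bears the chain through C7, and C8 has N2 and O9 as its two neighbours. The second methylene and the cyclobutane ring stand unchanged on both sides.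

In this class one molecule passes through the saddle point; level, geometries and harmonic frequencies: B3LYP-D3(BJ)/def2-SVP, gas phase; both barriers count from the reactant at its lowest located minimum. Vibrations keep half a quantum each even at absolute zero: the zero-point energy; its change on the way to the saddle point goes into the barrier. This reaction's barrier: 39.8 kcal/mol in electronic energy, 36.4 kcal/mol with zero-point energy; the correction is -3.4 kcal/mol. In the 233 reactions counted for this class the median correction is -3.2 kcal/mol, four in five from -3.3 kcal/mol to -3.0 kcal/mol. For a further reaction of the class: its electronic barrier less 3.2 kcal/mol, margin 0.2 kcal/mol: enough in at least four of five counted reactions. For this reaction the median correction gives 36.6 kcal/mol, the computed barrier 36.4 kcal/mol: a gap of 0.2 kcal/mol, inside the margin.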